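The methyl member: `[CH2:7]=[N+:4]=[N-:1].CS(=O)(=O)[C:3]#[N:6]>>CS(=O)(=O)[C:3]1=[N:6][N:1]=[N:4][CH2:7]1`. The 4-methoxyphenyl member: `[CH2:7]=[N+:4]=[N-:1].COc1ccc(S(=O)(=O)[C:3]#[N:6])cc1>>COc1ccc(S(=O)(=O)[C:3]2=[N:6][N:1]=[N:4][CH2:7]2)cc1`. Each of the two reactions drawn here, read from left to right, is a 1,3-dipolar cycloaddition of a diazo compound to a cyano group.

What stays the same in the methyl member and the 4-methoxyphenyl member is the diazo partner and the reacting end of the other molecule. The diazo partner is diazomethane: a methylene carbon, C7, carrying two hydrogens and double-bonded to N4, which bears the formal plus charge. N4 is in turn double-bonded to N1, the end nitrogen, which bears the formal minus charge. The other molecule is a sulfonyl cyanide: a cyano group, C3 triple-bonded to N6, with C3 bonded to the sulfur of a sulfonyl group. Two new bonds form, C7-C3 and N1-N6, and no atom leaves either molecule. C7-N4 drops to a single bond. C3-N6 drops to a double bond.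

The changed group is the other substituent on sulfur: a methyl group in the methyl member and a 4-methoxyphenyl group in the 4-methoxyphenyl member. In the latter, a benzene ring is bonded to sulfur and holds a methoxy group on the ring carbon opposite. Either group sits on the sulfur, and the sulfur stands between it and C3, the atom that gains the bond to C7. Each product is a ring of five atoms, C3, N6, N1, N4 and C7, so three nitrogens and two carbons. C7 stays a methylene carbon, the sulfonyl group stays on C3, and neither product carries a formal charge.

The two barriers have one kind of zero: the separated molecules; both levels are asked on one set of geometries, optimised at B3LYP-D3(BJ)/def2-SVP; electronic energy and the gas phase hold for every barrier here; at 1.0 kcal/mol or less a gap counts as too close to call. The methyl member comes to a barrier of 4.6 kcal/mol at M06-2X/def2-TZVP, the 4-methoxyphenyl member to one of 7.4 kcal/mol: the methyl member has the lower one, by 2.8 kcal/mol. For the methyl member the barrier at ωB97M-V/def2-TZVP is 4.9 kcal/mol, for the 4-methoxyphenyl member it is 7.3 kcal/mol; the gap is 2.4 kcal/mol, and the lower barrier is the methyl member's. Going from M06-2X/def2-TZVP to ωB97M-V/def2-TZVP, the barrier of the methyl member moves by +0.3 kcal/mol, that of the 4-methoxyphenyl member by -0.1 kcal/mol: the gap (the 4-methoxyphenyl member's barrier less the methyl member's) goes from +2.8 kcal/mol to +2.4 kcal/mol and so moves by 0.4 kcal/mol. Over 47 counted pairs, made of 39 reactions of this class, a single barrier moves by a median of 1.3 kcal/mol, the gap of a pair by a median of 0.4 kcal/mol, signs left aside; eight of ten gaps keep within 1.2 kcal/mol; 37 of the pairs have a gap that is called at M06-2X/def2-TZVP: at ωB97M-V/def2-TZVP the order is kept in 35 of these, turned round in none and too close to call in 2; this pair is among those counted. Should a further pair of this class come up, what the gap is at M06-2X/def2-TZVP serves as the estimate at ωB97M-V/def2-TZVP, and 1.2 kcal/mol is what eight of ten keep within; the barriers themselves move at least twice as far: 1.3 kcal/mol in the median against 0.4 kcal/mol; these numbers leave aside how near either level comes to the truth. This pair's own move of the gap, 0.4 kcal/mol, lies within the 1.2 kcal/mol of eight in ten; the pair's order holds: the methyl member has the lower barrier at M06-2X/def2-TZVP and at ωB97M-V/def2-TZVP.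

How often such an estimate holds was counted on some computed cases of the class; for further cases it may hold less often.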